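On seeing `C=C(O)C(N)C(N)=O` set beside `C=C(O)O/C(N)=C/N`, the forecaster thought of a carbon atom migrating across a three-atom unit. In the labelled reaction `C=[C:3](O)[CH:1](N)[C:8](N)=[O:9]>>C=[C:3](O)[O:9]/[C:8](N)=[CH:1]/N` the enol carbon C3 carries a hydroxyl group and a terminal methylene group. C1 carries an amino group and is joined to the amide carbon C8, whose oxygen is O9. As drawn, C3-C1 breaks and C3-O9 forms, so C3 passes from the carbon end to the oxygen end of the chain made of C1, C8 and O9. The reacting atoms C3, C1, C8 and O9 make up a ring of four atoms at the transition state.

The forecaster reasoned that such a shift should be intrinsically difficult, since the migrating carbon would have to keep partial bonding to both ends of the chain within a tight four-centre arrangement. It expected the barrier to lie above those of ordinary six-centre pericyclic steps. The forecaster argued that the substituents should soften this. In the forecaster's view the hydroxyl group would let C3 carry partial positive or radical character, and the two amino groups would stabilise an enamine-like distribution of electrons along the chain. The forecaster concluded that this polarisation should bring the barrier down from that of an unassisted alkyl shift, but that the result would still not be an easy step.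

On geometry, the forecaster reasoned that both partial bonds should be of comparable extent, since both involve the same migrating atom. It expected the partial carbon-oxygen bond to be the shorter of the two, since the forecaster thought of such a bond as shorter at equilibrium. The forecaster judged the overall change to be near thermoneutral, so that the transition state should sit centrally.

Now to the calculation, beginning with the geometry of the migrating carbon. The breaking bond starts as C3-C1 measuring 1.53 Å at the reactant end of the path, and the optimised saddle point has C3-C1 measuring 2.11 Å at the transition state. For this distance, the forecast of 2.10 Å for C3-C1 was 0.01 Å too short, which counts as a hit. The new bond is found as C3-O9 measuring 1.80 Å, on its way to C3-O9 measuring 1.39 Å at the product end of the path. The blind forecast of 1.95 Å for C3-O9 at the transition state was 0.15 Å too long, which counts as a hit. The saddle point carries a single imaginary frequency of 634i cm-1; of the stretching of the two forming and breaking bonds in the imaginary mode, C3-O9 makes up 79%.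

How far the bonding has changed needs a definition: by bond order is meant the Wiberg bond order in the IAO basis, by charge the IAO charge, at B3LYP-D3(BJ)/def2-SVP. The two partial bonds to the migrating carbon appear as C3-O9 with a bond order of 0.46 at the transition state and C3-C1 with a bond order of 0.42. Within the chain, the computed structure has C8-C1 with a bond order of 1.12 and C8-O9 with a bond order of 1.38. In terms of progress, C3-O9 stands at 47% of its change in bond order, and C3-C1 stands at 56% of its change in bond order. Across both, the two forming and breaking bonds have made 52% of their change in bond order on average, with a synchronicity of 0.91 at the transition state. Regarding the position of the saddle point, the blind forecast that the transition state would be central holds: the transition state is central. As for the course of the path, the path has a single stage.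

The charges can be followed atom by atom. The migrating carbon goes from C3 with a charge of 0.20 e at the reactant end of the path to C3 with a charge of 0.32 e at the transition state. The carbon it leaves goes from C1 with a charge of -0.07 e at the reactant end of the path to C1 with a charge of -0.27 e at the transition state. The oxygen it approaches goes from O9 with a charge of -0.49 e at the reactant end of the path to O9 with a charge of -0.40 e at the transition state.

What remains is the energy, and for it a convention: the level is ωB97M-V/def2-TZVP//B3LYP-D3(BJ)/def2-SVP in the gas phase and the energies are given in electronic energy, unless something else is named; a barrier is counted from the minimum at the reactant end of the path. Between its end points the step has a 32.5 kcal/mol reaction energy in electronic energy between the minima at the two ends of the path at ωB97M-V/def2-TZVP//B3LYP-D3(BJ)/def2-SVP in the gas phase. At this level the step is more uphill than the near-thermoneutral change that the forecaster expected. The climb to the four-membered saddle point comes out as a barrier of 86.6 kcal/mol in electronic energy above the minimum at the reactant end of the path at ωB97M-V/def2-TZVP//B3LYP-D3(BJ)/def2-SVP in the gas phase. Against that figure, the blind forecast of 48.0 kcal/mol for the barrier in electronic energy above the minimum at the reactant end of the path at ωB97M-V/def2-TZVP//B3LYP-D3(BJ)/def2-SVP in the gas phase was 38.6 kcal/mol too low.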